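I start with the groups on the reacting atoms in `[CH:6]#[N+:3][NH-:2].COc1cccc([C:9]#[C:7]C)c1>>COc1cccc(-[c:9]2[cH:6][n:3][nH:2][c:7]2C)c1`. C9 carries the aryl ring, and that ring bears a methoxy group meta to the alkyne. C7 carries a methyl group. C6 bears one hydrogen and a triple bond to N3. N2 bears one hydrogen and a single bond to N3. N3 has the formal positive charge and N2 the formal negative charge.

As drawn, from left to right, this step is a 1,3-dipolar cycloaddition of a nitrile imine to an alkyne.

Partner A is `[CH:6]#[N+:3][NH-:2]`, which bears N2, N3 and C6, and partner B is `C[C:7]#[C:9]c1cccc(OC)c1`, which bears C7 and C9.

Two bonds must form, C6-C9 and N2-C7. In the product, C9, C6, N3, N2 and C7 make a ring of five atoms.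

Before any number, I follow a blind forecaster through these structures. The forecaster reasoned that a small reactive dipole should have a low intrinsic barrier. It reasoned that the two substituted alkyne ends would be shielded and would slow the addition. The forecaster weighed both points and guessed a barrier height. It argued that C6 would carry the larger orbital coefficient in the occupied frontier orbital. It argued that C9 would stabilise developing charge better than C7 because of the aryl ring. The forecaster concluded that C6-C9 would be further along than N2-C7 at the transition state. It guessed a length for each of these two bonds there, with C6-C9 expected to be the shorter.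

Now I go to the saddle point. At the transition state the reacting atoms form a ring of five atoms. The calculation finds a single imaginary frequency of 391i cm-1 there. The optimised structure has lengths of 2.30 Å for C6-C9 and 2.44 Å for N2-C7 at the transition state.

The forecast of 2.22 Å for C6-C9 proved 0.08 Å too short, which counts as a hit.

For the nitrogen-carbon bond, the forecast of 2.42 Å for N2-C7 proved 0.02 Å too short, which counts as a hit.

I set those lengths beside the finished ring, with C6-C9 measuring 1.43 Å at the product end of the path and N2-C7 measuring 1.36 Å.

I turn from lengths to electrons: the charges are IAO charges and the bond orders are of Wiberg's kind, in the IAO basis, at B3LYP-D3(BJ)/def2-SVP. C6-C9 has made 18% of its change in bond order at the transition state, and N2-C7 has made 15% of its change in bond order. The same two bonds stand at a bond order of 0.23 for C6-C9 and a bond order of 0.19 for N2-C7. The bonds inherited from the reactants stand at a bond order of 1.49 for N3-N2, a bond order of 2.12 for C6-N3 and a bond order of 2.50 for C9-C7. I note a synchronicity of 0.91 at the transition state.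

The blind forecast that C6-C9 would be further along than N2-C7 at the transition state does not hold: C6-C9 and N2-C7 are about equally far along at the transition state.

I can now place this point on the path: the saddle point is early, and the path has a single stage.

Now for the energies. The setting, unless another is named: electronic energy, ωB97M-V/def2-TZVP//B3LYP-D3(BJ)/def2-SVP, the gas phase, with a barrier measured from the separated molecules.

Which frontier pair lies closer? The gap from the HOMO of partner B to the LUMO of partner A at B3LYP-D3(BJ)/def2-SVP, 5.3 eV, is smaller than the gap from the HOMO of partner A to the LUMO of partner B at B3LYP-D3(BJ)/def2-SVP, 5.7 eV.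

What does it cost to bend each partner into shape? The electronic distortion energy of partner B at B3LYP-D3(BJ)/def2-SVP in the gas phase, 8.2 kcal/mol, is smaller than that of partner A, 11.4 kcal/mol.

Against that cost I set an electronic interaction energy of -11.0 kcal/mol between the two distorted partners at the transition state at B3LYP-D3(BJ)/def2-SVP in the gas phase.

How high is the step? The calculation gives a barrier of 11.0 kcal/mol at ωB97M-V/def2-TZVP//B3LYP-D3(BJ)/def2-SVP in the gas phase, in electronic energy, above the separated molecules.

The blind forecast of 14.0 kcal/mol for the barrier in electronic energy above the separated molecules at ωB97M-V/def2-TZVP//B3LYP-D3(BJ)/def2-SVP in the gas phase proved 3.0 kcal/mol too high.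

Where does the step end? I land at the ring with a reaction energy of -109.1 kcal/mol at ωB97M-V/def2-TZVP//B3LYP-D3(BJ)/def2-SVP in the gas phase, in electronic energy, between the separate, relaxed molecules of the two sides.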